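`C[N:1]=[N+:6]=[N-:5].C/[CH:2]=[CH:3]\[N+](=O)[O-]`

The bonds to make are N1-C2 and N5-C3, in `C[N:1]=[N+:6]=[N-:5].C/[CH:2]=[CH:3]\[N+](=O)[O-]>>C[N:1]1[N:6]=[N:5][C@H:3]([N+](=O)[O-])[C@@H:2]1C`. Along with them, C2-C3 drops to a single bond and N1-N6 drops to a single bond. N1 keeps its methyl group, C2 keeps its methyl group and C3 keeps the nitro group. Read around the product, the atoms run N1, N6, N5, C3, C2 and back to N1, so a ring of five atoms closes. The step drawn here, read from left to right, is a 1,3-dipolar cycloaddition of an azide to an alkene.

As someone who has to decide whether to try this, I have two plain questions. How high is the barrier, and how much of that number depends on the level used? The saddle point has the reacting atoms in a ring of five atoms. That structure and the minima on both sides were optimised at B3LYP-D3(BJ)/def2-SVP, and each other level here is a single point on those same structures. Unless something else is named, an energy here is an electronic energy at B3LYP-D3(BJ)/def2-SVP in the gas phase and a barrier is counted from the separated molecules. For the geometry's own level, the calculation has a barrier of 11.6 kcal/mol in electronic energy above the separated molecules at B3LYP-D3(BJ)/def2-SVP in the gas phase. The whole step, reactants to product, comes to a -27.4 kcal/mol reaction energy in electronic energy between the separate, relaxed molecules of the two sides at B3LYP-D3(BJ)/def2-SVP in the gas phase. These two values are the reference for each shift that comes next.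

What happens to them when only the basis set changes and the method stays? The step then carries a barrier of 15.5 kcal/mol in electronic energy above the separated molecules at B3LYP-D3(BJ)/def2-TZVP//B3LYP-D3(BJ)/def2-SVP in the gas phase. From reactants to product, the same single point has a -20.8 kcal/mol reaction energy in electronic energy between the separate, relaxed molecules of the two sides at B3LYP-D3(BJ)/def2-TZVP//B3LYP-D3(BJ)/def2-SVP in the gas phase. Going from B3LYP-D3(BJ)/def2-SVP to B3LYP-D3(BJ)/def2-TZVP//B3LYP-D3(BJ)/def2-SVP, in electronic energy in the gas phase, raises the barrier, counted from the separated molecules, by 3.9 kcal/mol.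

Now a new method, taken with two basis sets. What do the same structures give on the first of these? The step carries a barrier of 14.1 kcal/mol in electronic energy above the separated molecules at M06-2X/6-31G(d)//B3LYP-D3(BJ)/def2-SVP in the gas phase. Its reactants and product stand at a -34.6 kcal/mol reaction energy in electronic energy between the separate, relaxed molecules of the two sides at M06-2X/6-31G(d)//B3LYP-D3(BJ)/def2-SVP in the gas phase. Going from B3LYP-D3(BJ)/def2-SVP to M06-2X/6-31G(d)//B3LYP-D3(BJ)/def2-SVP, in electronic energy in the gas phase, raises the barrier, counted from the separated molecules, by 2.5 kcal/mol.

And with the second basis set for that method? Here the step carries a barrier of 15.2 kcal/mol in electronic energy above the separated molecules at M06-2X/6-311+G(d,p)//B3LYP-D3(BJ)/def2-SVP in the gas phase. For reactants and product this single point has a -31.8 kcal/mol reaction energy in electronic energy between the separate, relaxed molecules of the two sides at M06-2X/6-311+G(d,p)//B3LYP-D3(BJ)/def2-SVP in the gas phase. Going from B3LYP-D3(BJ)/def2-SVP to M06-2X/6-311+G(d,p)//B3LYP-D3(BJ)/def2-SVP, in electronic energy in the gas phase, raises the barrier, counted from the separated molecules, by 3.6 kcal/mol.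

One method is left, a third one, again on the structures from the original optimisation. What does it say about the two new bonds and the cost of making them? The step carries a barrier of 16.8 kcal/mol in electronic energy above the separated molecules at ωB97M-V/def2-TZVP//B3LYP-D3(BJ)/def2-SVP in the gas phase. Reactants and product stand at a -31.1 kcal/mol reaction energy in electronic energy between the separate, relaxed molecules of the two sides at ωB97M-V/def2-TZVP//B3LYP-D3(BJ)/def2-SVP in the gas phase. Going from B3LYP-D3(BJ)/def2-SVP to ωB97M-V/def2-TZVP//B3LYP-D3(BJ)/def2-SVP, in electronic energy in the gas phase, raises the barrier, counted from the separated molecules, by 5.2 kcal/mol.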